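Which groups sit on or next to the reacting atoms in `C1CC1[N+:2](=[CH2:8])[O-:9].COC[C:3]#[CH:4]>>COC[C:3]1=[CH:4][CH2:8][N:2](C2CC2)[O:9]1`? On the left stands `[CH2:8]=[N+:2]([O-:9])C1CC1`. Its nitrogen N2 carries a cyclopropyl group, a ring of three carbons, and is doubly bonded to C8, a methylene end with two hydrogens. O9 is bonded to N2 alone. As drawn, N2 bears the formal positive charge and O9 the formal negative charge. The other molecule, `[CH:4]#[C:3]COC`, has a triple bond between C3 and C4. C4 bears one hydrogen. C3 bears a methoxymethyl group, whose ether oxygen stands one carbon away from C3.

What kind of step do these structures make up?

As drawn, from left to right, this step is a 1,3-dipolar cycloaddition of a nitrone to an alkyne.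

Which new bonds join the two molecules? Two bonds form. C8-C4 forms between the methylene end of the nitrone and the alkyne carbon that bears the hydrogen. O9-C3 forms between the nitrone oxygen and the alkyne carbon that bears the methoxymethyl group. As drawn, no bond breaks.

What becomes of the bonds already present between the reacting atoms? C8-N2 drops to a single bond. C4-C3 drops to a double bond. N2-O9 is drawn as a single bond on both sides of the arrow, and the two formal charges on its atoms are gone from the product.

Where do the groups stand in the product, `COC[C:3]1=[CH:4][CH2:8][N:2](C2CC2)[O:9]1`? Going round its ring, the atoms run O9, C3, C4, C8, N2 and back to O9. The cyclopropyl group stays on N2, now a neutral nitrogen bonded to O9 and C8. The methoxymethyl group stays on C3, which is bonded to O9 and doubly bonded to C4. C4 keeps its hydrogen, and C8 keeps its two hydrogens.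

What lies between the two ends of the path? A path was followed from the saddle point down to both sides, to the complex of the two molecules and to the product. At the saddle point the reacting atoms C8, C4, C3, O9 and N2 form a ring of five atoms.

How high is that saddle point, how far have C8-C4 and O9-C3 come there, and where does this step stand among its like?

Energies are electronic, at B3LYP-D3(BJ)/def2-SVP in the gas phase, counted from the complex of the two partners; how far a bond has come means the share made of its change in Wiberg bond order between the path's two ends. 12.9 kcal/mol up to the saddle point, -42.7 kcal/mol from end to end of the path. At the saddle point C8-C4 measures 2.12 Å (bond order 0.38) and O9-C3 measures 2.19 Å (bond order 0.27). On the mean the two forming bonds have come 31% of their way at the saddle point; the 223 steps of its class computed alike show a median of 31%, eight of ten between 28% and 33%: this step lies inside that span. These steps split at their median reaction energy, -43.3 kcal/mol: the more downhill half has its saddle points at a median of 29%, the other half at 32%: in this class the bonds have come less far at the saddle points of the more downhill steps; this step is of the less downhill half. Three classes computed alike, in the order of their median reaction energies, each with that median and with the median of how far the bonds have come at its saddle points: this step's own class, 223 steps: -43.3 kcal/mol, 31%; 415 steps of the kind a 1,3-dipolar cycloaddition of a nitrone to an alkene: -20.9 kcal/mol, 39%; 158 steps of the kind a loss of carbon monoxide from a furan-2,3-dione to an alpha-oxoketene: +18.8 kcal/mol, 69%. Eight of ten or more of the steps of this step's class keep within 3 points of its median; allow for as much on a next step of the class; less far the more downhill that next step is.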